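`C[N+:8](=[CH2:9])[CH2-:6].C[C:2]#[C:3]c1ccc(Br)cc1`

I start at C3, the one position that varies. Eleven groups are tried there: 4-bromophenyl, 4-fluorophenyl, 4-chlorophenyl, 4-nitrophenyl, 3-fluorophenyl, 3,5-difluorophenyl, pentafluorophenyl, 2-pyridyl, oxazol-2-yl, cyanomethyl and (methoxycarbonyl)methyl.

I draw one member to fix the atoms: `C[N+:8](=[CH2:9])[CH2-:6].C[C:2]#[C:3]c1ccc(Br)cc1>>C[N:8]1[CH2:9][C:2](C)=[C:3](c2ccc(Br)cc2)[CH2:6]1`. One partner is common to all eleven, `C[N+:8](=[CH2:9])[CH2-:6]`. I read it atom by atom. N8 carries the formal positive charge. C6 carries the formal negative charge. C9 is double bonded to N8. The other partner has a triple bond between C2 and C3. C2 bears a methyl group in every member. C3 bears the group that varies.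

Now the bonds. Two bonds form: C9-C2 and C6-C3. C2-C3 is triple on the left of the arrow and double on the right. C9-N8 is double on the left and single on the right. The product ring has five atoms as drawn: N8, C9, C2, C3 and C6. At the transition state the reacting atoms form a ring of five atoms in every member. So ring size gives me nothing to sort by.

I sort by what is attached to C3. That group sits directly on a carbon that takes a new bond. In nine members a ring carbon is bonded to C3. Four of these are phenyl rings with one group in the para position. Two have fluorine in meta positions only. One has fluorine on every free ring position. Two are rings with nitrogen next to the attachment carbon: 2-pyridyl and oxazol-2-yl. The last two members differ in kind. For these I draw `C[C:2]#[C:3]CC#N` and `C[C:2]#[C:3]CC(=O)OC`. Here a methylene stands between C3 and the cyano or ester group.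

How high is each barrier? I need energies now. What follows is electronic energy at ωB97M-V/def2-TZVP on geometries from B3LYP-D3(BJ)/def2-SVP in the gas phase, with each barrier counted from the complex of the two partners, wherever nothing else is named.

I go pair by pair, and I start with two para halogens: the barrier in electronic energy above the complex of the two partners at ωB97M-V/def2-TZVP//B3LYP-D3(BJ)/def2-SVP in the gas phase for the 4-bromophenyl member, 5.7 kcal/mol, and that for the 4-fluorophenyl member, 6.5 kcal/mol, are about the same. Next comes the pair with meta fluorine: the barrier in electronic energy above the complex of the two partners at ωB97M-V/def2-TZVP//B3LYP-D3(BJ)/def2-SVP in the gas phase for the 3-fluorophenyl member, 5.6 kcal/mol, is higher than that for the 3,5-difluorophenyl member, 4.5 kcal/mol. Then the two methylene groups: the barrier in electronic energy above the complex of the two partners at ωB97M-V/def2-TZVP//B3LYP-D3(BJ)/def2-SVP in the gas phase for the (methoxycarbonyl)methyl member, 6.0 kcal/mol, and that for the cyanomethyl member, 5.4 kcal/mol, are about the same. I set the nitro group beside the pyridine ring: the barrier in electronic energy above the complex of the two partners at ωB97M-V/def2-TZVP//B3LYP-D3(BJ)/def2-SVP in the gas phase for the 2-pyridyl member, 5.3 kcal/mol, is higher than that for the 4-nitrophenyl member, 3.8 kcal/mol. Then a para chlorine beside the oxazole ring: the barrier in electronic energy above the complex of the two partners at ωB97M-V/def2-TZVP//B3LYP-D3(BJ)/def2-SVP in the gas phase for the oxazol-2-yl member, 4.4 kcal/mol, is lower than that for the 4-chlorophenyl member, 6.0 kcal/mol. One member remains, and the calculation gives it a barrier of 3.8 kcal/mol in electronic energy above the complex of the two partners at ωB97M-V/def2-TZVP//B3LYP-D3(BJ)/def2-SVP in the gas phase for the pentafluorophenyl member. The whole group covers a range of 2.7 kcal/mol between the lowest and the highest value of the barrier in electronic energy above the complex of the two partners at ωB97M-V/def2-TZVP//B3LYP-D3(BJ)/def2-SVP in the gas phase in the series.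

What changes along with these barriers? I go to the transition state and look at the two new bonds. By bond order is meant the Wiberg bond order in the IAO basis, by charge the IAO charge, at B3LYP-D3(BJ)/def2-SVP. The transition state is early in all eleven members.

I take the methylene members now, with both distances. C9-C2 at the transition state of the cyanomethyl member, 2.53 Å, and C6-C3, 2.51 Å, are about the same. At the transition state of the cyanomethyl member, C6-C3 and C9-C2 are about equally far along. C6-C3 at the transition state of the (methoxycarbonyl)methyl member, 2.52 Å, is longer than C9-C2, 2.48 Å. C9-C2 and C6-C3 are about equally far along at the transition state of the (methoxycarbonyl)methyl member.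

I stay with C6-C3 for the other nine and go through them by group. The three para halogens have C6-C3 measuring 2.62 Å at the transition state of the 4-bromophenyl member, C6-C3 measuring 2.60 Å at the transition state of the 4-fluorophenyl member and C6-C3 measuring 2.61 Å at the transition state of the 4-chlorophenyl member. Among the rings with fluorine on meta positions or everywhere, I read C6-C3 measuring 2.62 Å at the transition state of the 3-fluorophenyl member, C6-C3 measuring 2.64 Å at the transition state of the 3,5-difluorophenyl member and C6-C3 measuring 2.67 Å at the transition state of the pentafluorophenyl member. That leaves C6-C3 measuring 2.71 Å at the transition state of the 4-nitrophenyl member, C6-C3 measuring 2.64 Å at the transition state of the 2-pyridyl member and C6-C3 measuring 2.64 Å at the transition state of the oxazol-2-yl member.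

Does the C6-C3 distance at the transition state go along with the barrier?

Among the eleven members, in eighteen of the nineteen pairs that differ in both, the lower barrier in electronic energy above the complex of the two partners at ωB97M-V/def2-TZVP//B3LYP-D3(BJ)/def2-SVP in the gas phase goes with the longer C6-C3 distance at the transition state, in the other one with the shorter; in seven further pairs the barrier differs though that distance does not.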